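The task: trace `COC(=O)[C:1]#[N+:6][N-:9]C.C[C:7]#[C:3]C(F)(F)F>>COC(=O)[c:1]1[n:6][n:9](C)[c:7](C)[c:3]1C(F)(F)F` from the reactant end to the product end, and give the height of its barrier and the place of its transition state.

Start at the reactant end of the path, with the two molecules as drawn. In `C[N-:9][N+:6]#[C:1]C(=O)OC`, C1 carries the ester group and is triply bonded to N6, which has a formal positive charge. N6 is singly bonded to N9, which has a formal negative charge and carries a methyl group. In `C[C:7]#[C:3]C(F)(F)F`, C7 and C3 are joined by a triple bond; C7 carries a methyl group and C3 carries the trifluoromethyl group.

As drawn, from left to right, this step is a 1,3-dipolar cycloaddition of a nitrile imine to an alkyne.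

Two bonds form, C1-C3 and N9-C7, and neither exists at the reactant end. The drawn product `COC(=O)[c:1]1[n:6][n:9](C)[c:7](C)[c:3]1C(F)(F)F` holds C1, N6, N9, C7 and C3 in one ring of five atoms. The pairing can be read directly from the labels: the carbon with the ester group is joined to the carbon with the trifluoromethyl group, and the nitrogen with the methyl group is joined to the carbon with the methyl group. N6 carries no substituent in that ring, and its two neighbours there are C1 and N9.

Two conventions apply from here on. For the energies, unless something else is named, barriers are counted from the complex of the two partners and given in electronic energy, in the gas phase, at B3LYP-D3(BJ)/def2-SVP. For the bonds, by bond order is meant the Wiberg bond order in the IAO basis, by charge the IAO charge.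

Where does the transition state lie? The transition state lies at 22% of the stretch of the path in which the bonds change.

How high is the barrier? The calculation gives an 11.7 kcal/mol barrier in electronic energy above the complex of the two partners at B3LYP-D3(BJ)/def2-SVP in the gas phase. Right beside it stands a 12.9 kcal/mol barrier in electronic energy above the complex of the two partners at ωB97M-V/def2-TZVP//B3LYP-D3(BJ)/def2-SVP in the gas phase.

Is this transition state early or late? Early or late is judged here by the bond orders: on average the two forming bonds have come 15% of their way at the transition state (early under 40%, late over 60%), which makes it early; the place on the way, in per cent of the stretch, is a second measure.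

The path runs in one stage.

The atoms to watch along the path are C1 with C3, and N9 with C7. At 25% of the stretch of the path in which the bonds change, the electronic energy at B3LYP-D3(BJ)/def2-SVP in the gas phase is 11.7 kcal/mol above the complex of the two partners, with C1-C3 at 2.30 Å (bond order 0.24), N9-C7 at 2.44 Å (0.20).

The same four atoms, C1, C3, N9 and C7, are the ones to read again towards the close of the stretch. At 99% of that stretch the energy is -76.8 kcal/mol, with C1-C3 at 1.49 Å (bond order 1.20), N9-C7 at 1.46 Å (1.18).

The path goes on beyond the point at 99% of that stretch: the energy there is still 28.4 kcal/mol above the minimum at the product end of the path. The step as a whole carries a reaction energy of -105.2 kcal/mol in electronic energy between the minima at the two ends of the path at B3LYP-D3(BJ)/def2-SVP in the gas phase.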